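At the reactant end of the path no bond has started to change, and the two molecules stand as on the left of this scheme: `C1CC1[C:10]([CH:5]=[C:1]=[O:8])=[O:6].C[C:4]#[C:7]C>>C[c:4]1[o:6][c:10](C2CC2)[cH:5][c:1](=[O:8])[c:7]1C`. The step drawn here, read from left to right, is a [4+2] cycloaddition of an alpha-oxoketene with an alkyne to a 4H-pyran-4-one.

The alpha-oxoketene `C1CC1[C:10]([CH:5]=[C:1]=[O:8])=[O:6]` is an open chain of five heavy atoms, running from O6 through C10, C5 and C1 to O8. O6 is double-bonded to C10, C10 is singly bonded to C5, and C5 is double-bonded to C1, which in turn is double-bonded to O8. C1 is thus the central carbon of the ketene unit, and C10 is the carbon of the ketone group beside it. C5, between these two carbons, bears a hydrogen atom. C10 bears a cyclopropyl group, a three-membered carbon ring joined to the chain through one of its carbons. C1 bears no substituent beyond its two neighbours in the chain, and O6 and O8 are terminal oxygens.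

The alkyne `C[C:4]#[C:7]C` is the second reactant. C4 and C7 are joined by the triple bond, and each of them bears a methyl group. The two alkyne carbons carry the same substituent, and only their labels tell them apart.

Two bonds form between the molecules. O6-C4 forms as a new carbon-oxygen bond, and C1-C7 forms as a new carbon-carbon bond. No bond is drawn as breaking, and every atom of the two reactants reappears in the product. Within the old framework the drawn bonds shift: O6-C10 drops to a single bond, C10-C5 rises to a double bond, C5-C1 drops to a single bond, and C4-C7 drops to a double bond.

The product `C[c:4]1[o:6][c:10](C2CC2)[cH:5][c:1](=[O:8])[c:7]1C` contains a six-membered ring, which runs from O6 through C4, C7, C1, C5 and C10 back to O6. O8 now stands outside this ring as the carbonyl oxygen on C1. The two methyl groups sit on the neighbouring ring atoms C4 and C7, with C4 joined to O6 and C7 joined to C1. C5 keeps its hydrogen atom. The cyclopropyl group at C10 passes into the product as drawn, its ring intact.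

Energies are electronic, at B3LYP-D3(BJ)/def2-SVP in the gas phase, counted from the complex of the two partners; how far a bond has come means the share made of its change in Wiberg bond order between the path's two ends. This step's barrier is 19.4 kcal/mol and its reaction energy -54.0 kcal/mol. At the saddle point O6-C4 measures 2.37 Å (bond order 0.11) and C1-C7 measures 1.90 Å (bond order 0.46). At the saddle point the two forming bonds have come 27% of their way on the mean; its class, 286 steps computed alike, has a median of 24%, with eight of ten from 15% to 27%: this step lies at the upper edge of that span, within a point of its end. Up to a reaction energy of -58.4 kcal/mol, their median, these steps make up the more downhill half, with saddle points at a median of 23%; the other half at 25%: in this class the bonds have come less far at the saddle points of the more downhill steps; this step is of the less downhill half. Three classes computed alike, in the order of their median reaction energies, each with that median and with the median of how far the bonds have come at its saddle points: this step's own class, 286 steps: -58.4 kcal/mol, 24%; 52 steps of the kind a 1,4-shift of a hydrogen from the syn alkyl group of a carbonyl oxide to its end oxygen: -17.3 kcal/mol, 44%; 55 steps of the kind a [3,3]-sigmatropic shift of an allylic azide (Winstein rearrangement): +3.5 kcal/mol, 52%. Of every 100 steps of this step's class 0 have the bond in O6-C4's place further along at the saddle point, 66 the one in C1-C7's place, and in 34 the two are level or no call can be made; in this step C1-C7 is the further along. A next step of this step's class has 9 points to allow for around the class's median: eight of ten or more of its steps keep within that; less far the more downhill that next step is.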